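`Cl/[CH:2]=[CH:1]\[CH:9]=[CH2:7].FC[CH:5]=[O:8]`

How much does the barrier of this step depend on the level of theory?

Let us begin with the ring of atoms in which the bonds change: at the saddle point the reacting atoms form a ring of six, running C2, C1, C9, C7, C5, O8 and back to C2. Here is the step as drawn: `Cl/[CH:2]=[CH:1]\[CH:9]=[CH2:7].FC[CH:5]=[O:8]>>FC[C@@H:5]1[CH2:7][CH:9]=[CH:1][C@H:2](Cl)[O:8]1`. As drawn, from left to right, this step is a hetero-Diels-Alder reaction of a diene with a heterodienophile.

Now read the structures from left to right. The chain C2, C1, C9, C7 carries chlorine on C2 and has a methylene end at C7. The other molecule has a carbon-oxygen double bond, C5-O8, and its C5 carries the fluoromethyl group. Two bonds form: C7-C5 and C2-O8. C9-C1 rises to a double bond. C7-C9 drops to a single bond, C1-C2 drops to a single bond, and C5-O8 drops to a single bond. The shape at the saddle point is exo.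

The saddle point and the minima on both sides were optimised at B3LYP-D3(BJ)/def2-SVP. Every other level in this answer is a single point on those structures.

Your question therefore splits in two. What does going to each of the other levels do to the barrier, and in which direction? And how high is the barrier at each level? Here the level is B3LYP-D3(BJ)/def2-SVP in the gas phase, energies are told in electronic energy and a barrier is measured from the separated molecules, save where something else is named.

Take the shifts before the barriers themselves. For the first single point, with B3LYP-D3(BJ)/def2-SVP as the reference, B3LYP/6-31G(d)//B3LYP-D3(BJ)/def2-SVP gives a barrier, counted from the separated molecules, that is 8.1 kcal/mol higher, in electronic energy in the gas phase. For the second, with B3LYP-D3(BJ)/def2-SVP as the reference, M06-2X/6-311+G(d,p)//B3LYP-D3(BJ)/def2-SVP gives a barrier, counted from the separated molecules, that is 4.6 kcal/mol higher, in electronic energy in the gas phase. For the third, with B3LYP-D3(BJ)/def2-SVP as the reference, ωB97M-V/def2-TZVP//B3LYP-D3(BJ)/def2-SVP gives a barrier, counted from the separated molecules, that is 6.8 kcal/mol higher, in electronic energy in the gas phase.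

Now the barriers, in the same order of levels, with the level of the structures at the head. Keeping the structures of the saddle point and of the minima on both sides as B3LYP-D3(BJ)/def2-SVP gave them, the barrier in electronic energy above the separated molecules in the gas phase is 22.7 kcal/mol at B3LYP-D3(BJ)/def2-SVP, 30.8 kcal/mol at B3LYP/6-31G(d), 27.3 kcal/mol at M06-2X/6-311+G(d,p) and 29.5 kcal/mol at ωB97M-V/def2-TZVP.

The same structures also give the energy of the whole step, from the molecules on the left to the product on the right. What does it come to at each level? At the level of the structures, the step has a reaction energy that comes to -31.5 kcal/mol between the separate, relaxed molecules of the two sides, in electronic energy at B3LYP-D3(BJ)/def2-SVP in the gas phase. The first single point brings a reaction energy that comes to -24.8 kcal/mol between the separate, relaxed molecules of the two sides, in electronic energy at B3LYP/6-31G(d)//B3LYP-D3(BJ)/def2-SVP in the gas phase. The second brings a reaction energy that comes to -32.7 kcal/mol between the separate, relaxed molecules of the two sides, in electronic energy at M06-2X/6-311+G(d,p)//B3LYP-D3(BJ)/def2-SVP in the gas phase. The third brings a reaction energy that comes to -30.4 kcal/mol between the separate, relaxed molecules of the two sides, in electronic energy at ωB97M-V/def2-TZVP//B3LYP-D3(BJ)/def2-SVP in the gas phase.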